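`C[N-:1][N+:3]#[C:5]C(F)(F)F.COC[C:4]#[CH:2]`

Let us start with what the board shows. The dipole `C[N-:1][N+:3]#[C:5]C(F)(F)F` has a methyl group on N1 and a trifluoromethyl group on C5, and both reactions share it. The alkyne has a hydrogen on C2, and C4 carries the group we change: methoxymethyl in `[CH:2]#[C:4]COC`, cyclopropyl in `[CH:2]#[C:4]C1CC1`. Two bonds form, C5-C4 and N1-C2, and a five-membered ring closes, so the varied group sits directly on an atom that gains a bond.

The forecaster reasoned that the trifluoromethyl group would leave the dipole electron-poor. It reasoned that the rate should then depend on how high the occupied pi orbital of the alkyne would lie. The cyclopropyl ring was expected to push that orbital up as a donor. The oxygen of the methoxymethyl group was expected to pull it down slightly through the methylene. The forecaster concluded that the cyclopropyl member should have the lower barrier, and it guessed a figure for the gap.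

Energies are given in electronic energy at ωB97M-V/def2-TZVP//B3LYP-D3(BJ)/def2-SVP in the gas phase, unless something else is named, and a barrier is counted from the complex of the two partners. On the direction of the effect: the blind forecast that the cyclopropyl member would have the lower barrier does not hold: the barrier in electronic energy above the complex of the two partners at ωB97M-V/def2-TZVP//B3LYP-D3(BJ)/def2-SVP in the gas phase for the cyclopropyl member, 12.7 kcal/mol, is higher than that for the methoxymethyl member, 10.8 kcal/mol. The blind forecast of 1.5 kcal/mol for the gap by which the cyclopropyl member would lie below the other, both barriers taken in electronic energy above the complex of the two partners at ωB97M-V/def2-TZVP//B3LYP-D3(BJ)/def2-SVP in the gas phase, came out 3.4 kcal/mol too large. Read from the methoxymethyl member to the cyclopropyl member, the barrier in electronic energy above the complex of the two partners at ωB97M-V/def2-TZVP//B3LYP-D3(BJ)/def2-SVP in the gas phase of the cyclopropyl member lies 1.9 kcal/mol above that of the methoxymethyl member.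

Now we look at each transition state and take the bonds one at a time. The varied group stands on C4. The bond to ask about is C5-C4. C5-C4 at the transition state of the methoxymethyl member, 2.37 Å, is longer than that bond at the transition state of the cyclopropyl member, 2.33 Å.

Now we turn to the other forming bond, N1-C2, at the terminal carbon, and with it to the question of how far the bonds have come. Bond orders are Wiberg bond orders in the IAO basis, at B3LYP-D3(BJ)/def2-SVP. The two members are about the same in the N1-C2 distance, the mean share of their change in bond order that the two forming bonds have made and the synchronicity, all at the transition state. Within each member we compare the two forming bonds. At the transition state of the methoxymethyl member, C5-C4 and N1-C2 are about equally far along, and at the transition state of the cyclopropyl member, C5-C4 and N1-C2 are about equally far along.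

And the position along the path? The transition state is early in both members. Where does each step end? The reaction energy in electronic energy between the minima at the two ends of the path at ωB97M-V/def2-TZVP//B3LYP-D3(BJ)/def2-SVP in the gas phase for the cyclopropyl member, -112.9 kcal/mol, is higher than that for the methoxymethyl member, -114.9 kcal/mol.

We return to the barriers once. The methoxymethyl member has a barrier for the methoxymethyl member of 8.4 kcal/mol in electronic energy above the complex of the two partners at B3LYP-D3(BJ)/def2-SVP in the gas phase. The cyclopropyl member has a barrier for the cyclopropyl member of 10.2 kcal/mol in electronic energy above the complex of the two partners at B3LYP-D3(BJ)/def2-SVP in the gas phase.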